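What changes, atom by atom, when this chain closes to a ring?

Start from the drawing, `CO[C:2](=[O:8])[N-:7][N+:5]#[C:1]C1CC1>>CO[c:2]1[o:8][c:1](C2CC2)[n:5][n:7]1`, and from what sits at its two ends. C1 carries a cyclopropyl ring, and C2 carries a methoxy group beside its doubly bonded O8.

The step drawn here, read from left to right, is a ring closure of an N-acyl nitrile imine to a 1,3,4-oxadiazole. The ring closes through the carbonyl oxygen of the alkoxycarbonyl group on nitrogen, not through that group's alkoxy oxygen.

On the left stands one open-chain molecule with two formal charges: N7 is negative and N5 is positive. Reading along the chain, C2 is joined to N7 by a single bond, N7 to N5 by a single bond, and N5 to C1 by a triple bond. On the right stands one neutral molecule, a five-membered ring of C1, N5, N7, C2 and O8, with no formal charge on any atom. One bond is new: C1-O8 forms, and it joins the two ends of the chain. No atom leaves, and no bond breaks outright. C2-O8 drops to a single bond. N7-C2 rises to a double bond. C1-N5, triple on the left, is a double bond on the right.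

A reaction energy is the difference between the reactant and the product, each at its lowest located minimum; the comparison is of electronic energies in the gas phase; the two levels differ in how the energy is computed, not in the structures: the geometries are those of B3LYP-D3(BJ)/def2-SVP. The reaction energy of this step is -20.6 kcal/mol at B3LYP/def2-SVP, -21.6 kcal/mol at B3LYP-D3(BJ)/def2-SVP, a shift of -1.0 kcal/mol. In this class, with 134 steps counted, shifts run from -1.0 kcal/mol to -0.5 kcal/mol in eight cases of ten, with a median of -0.9 kcal/mol; this step is among those counted and lies at the lower end of that span. Given a further step of the class, the estimate of the reaction energy at B3LYP-D3(BJ)/def2-SVP is the value at B3LYP/def2-SVP less 0.9 kcal/mol, usually to within 0.4 kcal/mol (how far that span reaches from its median); that margin is on the change of level alone. On this step: -20.6 kcal/mol less 0.9 kcal/mol gives -21.5 kcal/mol; the value computed at B3LYP-D3(BJ)/def2-SVP is -21.6 kcal/mol; the difference, 0.1 kcal/mol, is inside the margin; without the median shift the two values lie 1.0 kcal/mol apart.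

How often such an estimate holds was counted on some computed cases of the class; for further cases it may hold less often.

On the same geometries the more reliable ωB97M-V/def2-TZVP gives this step a reaction energy of -29.6 kcal/mol.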